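Let's begin with what our forecaster could see: the structures, the bonds that change, the level, the medium and the question asked. It could see no number of the calculation, and you start from the same position. Here is the reaction: `Cc1cc(F)c[n:6]c1.C[C:3](=[O:4])[O:9][OH:5]>>Cc1cc(F)c[n+:6]([O-:5])c1.C[C:3]([OH:4])=[O:9]`. The step drawn here, read from left to right, is an oxidation of a pyridine at nitrogen to its N-oxide by a peracid. Partner A is `Cc1c[n:6]cc(F)c1`, which bears N6, and partner B is `C[C:3](=[O:4])[O:9][OH:5]`, which bears C3, O4, O5, H5 and O9.

Look at the structures with me. Partner A is a six-membered ring with a methyl group and a fluorine on its carbons. N6 is its ring nitrogen. In partner B, C3 bears a methyl group, the double-bonded O4 and O9. O9 is joined to O5, and O5 carries H5. What has to change? N6-O5 forms and O5-O9 breaks. O5-H5 breaks and H5-O4 forms, so H5 moves over to O4. In the product, O9-C3 rises to a double bond and C3-O4 drops to a single bond.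

How would you reason from this alone? The forecaster pictured the lone pair on N6 attacking O5 along the axis of the O5-O9 bond. It expected H5 to migrate to O4 in the same motion. It reasoned that the methyl group would help N6 a little and that the fluorine would slow the attack. It judged the ring a slightly poor nucleophile on balance. The forecaster judged partner B a modest oxygen donor. It assumed no stabilization of the developing charge separation. From these judgements the forecaster inferred a barrier above the complex of the two partners.

And the geometry? The forecaster assumed a weak O5-O9 bond with a good part of its stretching happening early. It expected N6-O5 to be still long at the saddle point for that reason. It reasoned that the proton transfer would follow the heavy-atom motion, so O5-H5 should be only slightly stretched. Because the forming bond would be long and the proton would have moved so little, the forecaster concluded that the transition state would be early.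

Now let's turn to the calculation. The level is M06-2X/def2-TZVP//B3LYP-D3(BJ)/def2-SVP in the gas phase, the energies are given in electronic energy and a barrier is counted from the complex of the two partners, unless something else is named. How high is the climb? Begin with the price of bringing each partner into shape. The 1.3 kcal/mol of electronic energy to distort partner A, the 33.4 kcal/mol of electronic energy to distort partner B and the electronic interaction energy of -21.3 kcal/mol between them add up to the barrier of 13.4 kcal/mol in electronic energy above the separated molecules at B3LYP-D3(BJ)/def2-SVP in the gas phase. The climb itself comes out as a barrier that comes to 35.8 kcal/mol above the complex of the two partners, in electronic energy at M06-2X/def2-TZVP//B3LYP-D3(BJ)/def2-SVP in the gas phase. The blind forecast of 18.0 kcal/mol for the barrier in electronic energy above the complex of the two partners at M06-2X/def2-TZVP//B3LYP-D3(BJ)/def2-SVP in the gas phase came out 17.8 kcal/mol too low. What lies at the other end of the path? There the calculation has a reaction energy of -28.4 kcal/mol between the minima at the two ends of the path, in electronic energy at M06-2X/def2-TZVP//B3LYP-D3(BJ)/def2-SVP in the gas phase.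

Now go to the saddle point, which carries a single imaginary frequency of 417i cm-1. What moves in that mode? Of the stretching of the four forming and breaking bonds in the imaginary mode, O5-O9 makes up 47%, and of the stretching of the four forming and breaking bonds in the imaginary mode, N6-O5 makes up 44%.

Take the new bond to oxygen. The optimised structure has N6-O5 measuring 1.80 Å at the transition state. The forecast of 2.02 Å for N6-O5 came out 0.22 Å too long. The path closes this bond with N6-O5 measuring 1.28 Å at the product end of the path.

Where is the proton? The path opens with O5-H5 measuring 1.01 Å at the reactant end of the path and reaches O5-H5 measuring 1.02 Å at the transition state. The forecast of 1.02 Å for O5-H5 came out exactly right, which counts as a hit. The new bond to hydrogen stands at H5-O4 measuring 1.57 Å, and the path ends with H5-O4 measuring 1.01 Å at the product end of the path. For the peroxide link, you have O5-O9 measuring 1.43 Å at the reactant end of the path, and then O5-O9 measuring 1.90 Å at the transition state.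

That leaves the look of the transition state. By bond order is meant the Wiberg bond order in the IAO basis, by charge the IAO charge, at B3LYP-D3(BJ)/def2-SVP. At the saddle point you find N6-O5 with a bond order of 0.50 at the transition state, O5-O9 with a bond order of 0.44 and O5-H5 with a bond order of 0.68. How far has each bond come? O5-O9 has covered 54% of the way to its product bond order, and N6-O5 has covered 37% of the way to its product bond order. H5-O4 has covered 26% of the way to its product bond order, and O5-H5 has covered 4% of the way to its product bond order. On average the four forming and breaking bonds stand at 30% of their change in bond order. The blind forecast that the transition state would be early holds: this is an early transition state.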